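In `c1ccc([N+:9](=[CH2:3])[O-:4])cc1.NC(=O)[CH:6]=[CH2:8]>>NC(=O)[C@@H:6]1[O:4][N:9](c2ccccc2)[CH2:3][CH2:8]1` you have two bonds to make, C3-C8 and O4-C6, and two double bonds to give up, C3-N9 and C8-C6. As drawn, from left to right, this step is a 1,3-dipolar cycloaddition of a nitrone to an alkene. Start with the molecule on the left, `[CH2:3]=[N+:9]([O-:4])c1ccccc1`. What is it? A nitrone whose carbon end is a bare methylene: C3 carries two hydrogens and is double-bonded to N9. N9 carries the positive formal charge and a phenyl ring, and it is bonded to O4, which carries the negative formal charge. Now the partner, `[CH2:8]=[CH:6]C(N)=O`. Here C8 is the terminal methylene carbon of the alkene, and C6 carries one hydrogen and a primary amide group, joined through the carbonyl carbon of that group. Which end of the alkene meets which end of the nitrone? As drawn, the carbon C3 joins the terminal carbon C8, and the oxygen O4 joins C6, the carbon with the amide group. What becomes of the two double bonds? C3-N9 drops to a single bond, and C8-C6 drops to a single bond. The formal charges on N9 and O4 are gone on the right. And what is new in the product, `NC(=O)[C@H:6]1[CH2:8][CH2:3][N:9](c2ccccc2)[O:4]1`? A saturated ring of five atoms, O4, N9, C3, C8 and C6, in which N9 bears the phenyl ring, C3 and C8 are methylene carbons, and C6 bears O4, the amide group and one hydrogen as a new stereocentre. The saddle point of this step is exo, with the amide carbonyl group s-cis to the reacting C8-C6 double bond, and there the reacting atoms form a ring of five atoms. Both barriers are electronic energies in the gas phase, counted from the complex of the two partners, on geometries from B3LYP-D3(BJ)/def2-SVP. At B3LYP-D3(BJ)/def2-SVP the saddle point lies 2.6 kcal/mol below the separated molecules and above the complex to which they first bind, 10.3 kcal/mol below them: the barriers here count from that complex. The depth of the complex is no sharp number here: in a double-zeta basis close partners borrow each other's basis functions, and that lowers both the complex and the transition state by a few kcal/mol against the separated molecules. 7.7 kcal/mol at B3LYP-D3(BJ)/def2-SVP, 11.5 kcal/mol at ωB97M-V/def2-TZVP: this step's barrier moves by +3.8 kcal/mol between the two. Of its class 386 steps are computed alike: for them that move has a median of +2.8 kcal/mol, and eight of ten lie between +1.4 kcal/mol and +4.1 kcal/mol: this step lies inside that span. Add the class's median to a barrier at B3LYP-D3(BJ)/def2-SVP: in eight of ten or more of these steps the sum lay within 1.4 kcal/mol of the barrier at ωB97M-V/def2-TZVP; on a next step of the class allow for as much. On this step itself 7.7 kcal/mol with the median added gives 10.5 kcal/mol, 1.0 kcal/mol from the 11.5 kcal/mol at ωB97M-V/def2-TZVP: within that allowance; taken as it is, the barrier at B3LYP-D3(BJ)/def2-SVP misses that at ωB97M-V/def2-TZVP by 3.8 kcal/mol; this step is one of the 386 steps counted.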